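`COC[CH:3]=[CH2:5].Fc1c(F)c(F)c([C:6](=[O:2])[O:10][OH:7])c(F)c1F>>COC[C@H:3]1[CH2:5][O:7]1.Fc1c(F)c(F)c([C:6]([OH:2])=[O:10])c(F)c1F`

`NC(=O)[CH:3]=[CH2:5].Fc1c(F)c(F)c([C:6](=[O:2])[O:10][OH:7])c(F)c1F>>NC(=O)[C@H:3]1[CH2:5][O:7]1.Fc1c(F)c(F)c([C:6]([OH:2])=[O:10])c(F)c1F`

One class holds both reactions shown: taken from left to right as drawn, either one is an epoxidation of an alkene by a peracid (the Prilezhaev reaction).

The methoxymethyl member and the carbamoyl member use the same peracid, a pentafluorophenyl ring carrying a peroxy acid group, and make the same bond changes. On the left-hand side of each, an alkene stands beside that peracid. On the right-hand side stand an epoxide, a three-membered ring of two carbons and one oxygen, and pentafluorobenzoic acid. The ring oxygen is O7, which on the left is the peroxy oxygen bearing H7 and bonded to O10. Three new bonds appear on the right: C5-O7 and C3-O7 close the epoxide, and H7-O2 puts the hydrogen on the oxygen drawn as the carbonyl oxygen of the peracid. Two bonds are gone: O7-H7 and O7-O10. C5-C3 drops to a single bond, C6-O2 drops to a single bond, and O10-C6 rises to a double bond.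

The one group that changes is the substituent on C3: methoxymethyl in the methoxymethyl member, carbamoyl in the carbamoyl member. On the left it sits directly on C3, an alkene carbon whose bonds change, and C5, the methylene end, is next to C3. On the right it sits on C3 as a ring carbon of the epoxide, with C5 as the ring's methylene. In the methoxymethyl member a methylene carbon joins the group to C3, and the methoxy oxygen stands further off. In the carbamoyl member the carbonyl carbon is bonded directly to C3. C6, O2 and O10 lie in the other molecule on both sides.

One definition serves both members: right-hand side less left-hand side, taken between the separate, relaxed molecules of the two sides; neither the kind of energy nor the level changes: each number is an electronic reaction energy at B3LYP-D3(BJ)/def2-SVP; structures are not part of the comparison: reactants and products are the gas-phase ones in both media; lower means more negative or less positive, and a lower member is named only where the two differ by more than 1.0 kcal/mol. The methoxymethyl member's reaction energy in the gas phase amounts to -49.8 kcal/mol, the carbamoyl member's to -49.8 kcal/mol, one and the same value to the tenth: no lower member is named. In a conductor-like polarizable continuum model of acetonitrile the reaction energy of the methoxymethyl member is -52.6 kcal/mol and that of the carbamoyl member -50.9 kcal/mol; the methoxymethyl member's reaction energy is the lower of the two, by 1.7 kcal/mol. The carbamoyl member's reaction energy less the methoxymethyl member's equals the energy of an exchange on paper, in which the carbamoyl member's reaction runs forwards and the methoxymethyl member's backwards. The methoxymethyl member's reaction energy shifts by -2.8 kcal/mol between the gas phase and the conductor-like model of acetonitrile; the carbamoyl member's shifts by -1.1 kcal/mol; the difference between the two changes by 1.7 kcal/mol, from 0.0 kcal/mol to +1.7 kcal/mol. From 412 reactions of this class 570 pairs were formed and counted: this change of medium shifts a reaction energy by 2.7 kcal/mol and the difference within a pair by 0.3 kcal/mol, median sizes; in eight pairs out of ten the difference changes by at most 0.8 kcal/mol; 314 pairs can be ranked in the gas phase, and in the conductor-like model of acetonitrile the ranking is unchanged in 288, reversed in none and lost, as too close, in 26; the pairs counted for the class include this pair. For a pair of the class that was not counted, no correction is applied: the difference in the gas phase is taken over in the conductor-like model of acetonitrile, and eight times out of ten that misses by 0.8 kcal/mol or less; in 288 of the 314 ranked pairs the lower member stays the same; single reaction energies are shifted at least twice as much, 2.7 kcal/mol against 0.3 kcal/mol in the median; the counts compare one setting with the other and give no verdict on the continuum model. The rule, applied to this pair, misses by 1.7 kcal/mol, outside the 0.8 kcal/mol allowed; in the gas phase no lower member can be named, while in the conductor-like model of acetonitrile the methoxymethyl member lies lower.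

How often such an estimate holds was counted on some computed cases of the class; for further cases it may hold less often.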